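Which groups sit on the reacting atoms of `Fc1ccc([C:5]#[N+:1][O-:8])cc1.[CH:7]#[CH:9]>>Fc1ccc(-[c:5]2[n:1][o:8][cH:9][cH:7]2)cc1`?

The step drawn here, read from left to right, is a 1,3-dipolar cycloaddition of a nitrile oxide to an alkyne.

The nitrile oxide, `[O-:8][N+:1]#[C:5]c1ccc(F)cc1`, carries a para-fluorophenyl group on C5. C5 is triply bonded to N1, which bears a formal positive charge, and N1 is bonded to O8, which bears a formal negative charge. The alkyne, `[CH:7]#[CH:9]`, is ethyne: C7 and C9 each carry one hydrogen.

Which bonds are new? Two bonds form: C5-C7 joins the carbon that bears the aryl group to one alkyne carbon, and O8-C9 joins the oxygen to the other.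

What do these bonds build? The product, `Fc1ccc(-[c:5]2[cH:7][cH:9][o:8][n:1]2)cc1`, holds a five-membered ring that runs through C5, N1, O8, C9 and C7. C5-N1, triple in the nitrile oxide, and C7-C9, triple in the alkyne, both stand as ring bonds in the product. The formal charges on N1 and O8 are absent from the product as drawn.

As its zero a barrier has the separated molecules; the barriers told here are electronic energies, all at B3LYP-D3(BJ)/def2-SVP; no structure was relaxed in a solvent model: each such model acts on the gas-phase geometries as they are.

For this step the calculation gives a barrier of 10.4 kcal/mol in the gas phase and of 12.1 kcal/mol in a conductor-like polarizable continuum model of acetonitrile; the shift with the change of medium is +1.7 kcal/mol.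

Taking the 285 counted steps of the class together, the same change of medium shifts the barrier by +2.0 kcal/mol in the median, and by +1.1 kcal/mol to +2.9 kcal/mol in eight of ten; this step belongs to those counted and lies within that span.

With a further step of the class in view, the barrier in the gas phase plus 2.0 kcal/mol serves as the estimate of the one in the conductor-like model of acetonitrile, plus or minus 0.9 kcal/mol (so far does the span reach from its median); the margin is as wide as the shift scatters in the class and says nothing of a model's accuracy.

Worked through for this step, 10.4 kcal/mol plus 2.0 kcal/mol equals 12.4 kcal/mol, and the calculation in the conductor-like model of acetonitrile has 12.1 kcal/mol; the two lie 0.3 kcal/mol apart, inside the margin; had nothing been added, 1.7 kcal/mol would lie between the two.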